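I start with what is drawn. The reactant is `C[NH:1]C[C:3](N)(N)[CH3:2]`. N1 carries a methyl group, the hydrogen H1 and a methylene group. That methylene group leads on to C3. C3 carries two amino groups and the methyl carbon C2. So N1 and C3 are held apart by one carbon atom.

Now the products: `C[N:1]1C[C:3]1(N)N` and `[CH4:2]`. The second is methane, made of C2 and H1. The other product has a ring of three atoms: N1, the methylene carbon and C3. Both amino groups are still on C3.

I list the bonds. N1-H1 breaks. C3-C2 breaks. C2-H1 forms. C3-N1 forms. Two bonds break and two bonds form, all in the same step. The atoms involved are N1, H1, C2 and C3. At the saddle point these reacting atoms form a ring of four atoms.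

The saddle point and the minima on both sides of it were optimised at B3LYP-D3(BJ)/def2-SVP. Every other level is a single point on those geometries.

What do I want to know? How high is the barrier at the geometry's own level? What does each of the other levels make of it? And how does the reaction energy come out at each of them?

I fix the convention before any number: barriers are counted from the minimum at the reactant end of the path; unless something else is named they are given in electronic energy, in the gas phase, at B3LYP-D3(BJ)/def2-SVP.

Barriers come next, level by level. On these geometries, the barrier in electronic energy above the minimum at the reactant end of the path in the gas phase, always with the saddle point and the minima on both sides as optimised at B3LYP-D3(BJ)/def2-SVP, comes to 70.3 kcal/mol at B3LYP-D3(BJ)/def2-SVP, 70.1 kcal/mol at B3LYP/def2-SVP, 78.6 kcal/mol at M06-2X/def2-TZVP and 77.6 kcal/mol at ωB97M-V/def2-TZVP.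

I move to the reaction energies and keep the order of levels. At the geometry's own level the calculation finds a reaction energy of 24.4 kcal/mol in electronic energy between the minima at the two ends of the path at B3LYP-D3(BJ)/def2-SVP in the gas phase. The level with the dispersion term left out has a reaction energy of 21.7 kcal/mol in electronic energy between the minima at the two ends of the path at B3LYP/def2-SVP//B3LYP-D3(BJ)/def2-SVP in the gas phase. Next comes a reaction energy of 23.8 kcal/mol in electronic energy between the minima at the two ends of the path at M06-2X/def2-TZVP//B3LYP-D3(BJ)/def2-SVP in the gas phase. The fourth entry is a reaction energy of 24.7 kcal/mol in electronic energy between the minima at the two ends of the path at ωB97M-V/def2-TZVP//B3LYP-D3(BJ)/def2-SVP in the gas phase.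

Now the shifts of the barrier against the geometry's own level, in the same order. For the first of the three, in electronic energy in the gas phase, the change from B3LYP-D3(BJ)/def2-SVP to B3LYP/def2-SVP//B3LYP-D3(BJ)/def2-SVP moves the barrier, counted from the minimum at the reactant end of the path, by 0.2 kcal/mol, which counts as about the same. For the second, in electronic energy in the gas phase, the change from B3LYP-D3(BJ)/def2-SVP to M06-2X/def2-TZVP//B3LYP-D3(BJ)/def2-SVP raises the barrier, counted from the minimum at the reactant end of the path, by 8.3 kcal/mol. For the third, in electronic energy in the gas phase, the change from B3LYP-D3(BJ)/def2-SVP to ωB97M-V/def2-TZVP//B3LYP-D3(BJ)/def2-SVP raises the barrier, counted from the minimum at the reactant end of the path, by 7.3 kcal/mol.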